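In `[OH:9][CH2:3][NH2:2].CN(C)[C:6](O)=[O:5]>>[O:9]=[CH:3][NH2:2].CN(C)[CH:6](O)[OH:5]` the bonds to make are H3-C6 and H9-O5, and the bonds to break are C3-H3 and O9-H9. In this step a carbon-hydrogen bond forms, a hydrogen-oxygen bond forms, a carbon-hydrogen bond breaks, a hydrogen-oxygen bond breaks, a carbon-oxygen single bond becomes a double bond and a carbon-oxygen double bond becomes a single bond; the steps of its class, steps that start from two molecules, taken from a public data set and computed anew, all share this pattern of bonds between the same elements. The sorting looks at the changing bonds and at which of them share an atom, at nothing beyond in the molecules; the members hold up to 9 non-hydrogen atoms.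

What are the two molecules? One is aminomethanol: its carbon C3 carries the amino nitrogen N2, the hydroxyl oxygen O9 with H9, the hydrogen H3 and one further hydrogen. The other is dimethylcarbamic acid: its carbon C6 carries a dimethylamino group, a hydroxyl group and the doubly bonded oxygen O5.

Where do the two hydrogens go? H3 passes from C3 to C6, and H9 passes from O9 to O5. Both travel from aminomethanol to the acid.

What becomes of the carbon-oxygen bonds? C3-O9 rises to a double bond, and C6-O5 drops to a single bond.

What comes out? The products are formamide, with O9 doubly bonded to C3, and a geminal diol, in which C6 bears the former H3, the dimethylamino group and two hydroxyl groups.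

What shape do the reacting atoms take at the saddle point? There, six of the seven named atoms form a ring, and the other labelled atom lies outside it.

Barriers from the separated molecules, in electronic energy, in the gas phase, on geometries optimised at B3LYP-D3(BJ)/def2-SVP. Between B3LYP/def2-SVP and B3LYP-D3(BJ)/def2-SVP this step's barrier moves by -5.4 kcal/mol: from 36.2 kcal/mol to 30.8 kcal/mol. The class's own record, 30 steps computed alike: a median move of -4.2 kcal/mol, eight of ten from -5.1 kcal/mol to -3.3 kcal/mol: this step lies under the lower end of that span. For a next step computed alike expect the barrier at B3LYP-D3(BJ)/def2-SVP within 0.9 kcal/mol of its barrier at B3LYP/def2-SVP plus the class's median: the sum lay that near in eight of ten or more of the steps counted. Taken as it is, this step's barrier at B3LYP/def2-SVP misses the one at B3LYP-D3(BJ)/def2-SVP by 5.4 kcal/mol; the class's median added gives a sum of 32.0 kcal/mol, 1.2 kcal/mol away: outside the allowance. This step belongs to the 30 steps counted.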